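`C/[N:9]=[C:5](\C)[O:4][c:8]1ccccc1C1CC1`

Read the left side of the arrow: a methyl group sits on N9, a second methyl group sits on C5, and O4 ties C5 to C8 of a benzene ring, with a cyclopropyl group on the ring carbon next to C8: `C/[N:9]=[C:5](\C)[O:4][c:8]1ccccc1C1CC1>>C[N:9]([C:5](C)=[O:4])[c:8]1ccccc1C1CC1`. As drawn, from left to right, this step is a Chapman rearrangement.

The reactant `C/[N:9]=[C:5](\C)[O:4][c:8]1ccccc1C1CC1` is an aryl imidate. C5 is the carbon in the middle of it: it holds a double bond to N9, a single bond to O4 and its methyl group. N9 has two neighbours, C5 and its methyl carbon. O4 also has two neighbours, C5 and C8. C8 is a ring carbon whose three neighbours are O4 and two other ring carbons. One of those ring carbons bears the cyclopropyl group, and the other bears a hydrogen.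

The product `C[C:5](=[O:4])[N:9](C)[c:8]1ccccc1C1CC1` is an amide. Here C5 has a double bond to O4 and a single bond to N9, and it keeps its methyl group. C5, O4 and that methyl group make up the acetyl group of the product, and the acetyl group sits on N9. N9 has three neighbours: C5, C8 and its methyl carbon. C8 keeps the same two ring carbons beside it. The cyclopropyl group is ortho to the oxygen in the reactant and ortho to the nitrogen in the product.

Four bonds change. The C8-N9 bond forms. The C8-O4 bond breaks. The O4-C5 bond rises to a double bond. The C5-N9 bond drops to a single bond.

For a synthetic chemist the drawing comes down to a short chain and a ring that changes address. The atoms O4, C5 and N9 form the chain, and the ring carbon C8 moves from one end of that chain to the other. The two methyl groups stay on C5 and N9. The cyclopropyl group keeps its three-membered ring, and the benzene ring keeps its six carbons.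

How far a bond has come means the share that it has made of its change in Wiberg bond order between the path's two ends; energies are electronic, at B3LYP-D3(BJ)/def2-SVP, in the gas phase, counted from the minimum at the reactant end of the path. 41.3 kcal/mol up to the saddle point, -18.1 kcal/mol from end to end of the path. The saddle point in numbers: C8-N9 1.84 Å (bond order 0.50) and C8-O4 1.73 Å (bond order 0.56). 46%: so far, on the mean, the two forming and breaking bonds have come at the saddle point; over 111 steps of the class, computed alike, the median is 46%, and the middle eight tenths run from 45% to 47%: this step lies at that median. Up to a reaction energy of -18.7 kcal/mol, their median, these steps make up the more downhill half, with saddle points at a median of 46%; the other half at 46%: within a point of each other: in this class the two halves do not part; this step is of the less downhill half. Beside two other classes computed alike, from the most downhill on, each with its median reaction energy and the median of how far the bonds have come at its saddle points: a retro-Diels-Alder loss of dinitrogen from the bicyclic adduct of an azine and an alkene, 208 steps: -35.3 kcal/mol, 39%; this step's class, 111 steps: -18.7 kcal/mol, 46%; a [1,5]-sigmatropic shift of a silyl group around a cyclopentadiene ring, 209 steps: +1.8 kcal/mol, 51%. Eight of ten or more of the steps of this step's class keep within one point of its median; allow for as much on a next step of the class.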